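Groups first, as drawn: `C1CC([CH2:8][CH2:9][O:2][CH:4]=[O:3])C1>>[OH:3][CH:4]=[O:2].C1CC([CH:8]=[CH2:9])C1`. C8 is a methylene carbon with the cyclobutyl group on it, and its neighbour C9 is a methylene carbon carrying the ester oxygen O2. As drawn, from left to right, this step is an ester pyrolysis (syn elimination of an acid from a carboxylic or carbonic ester).

The reactant `[O:3]=[CH:4][O:2][CH2:9][CH2:8]C1CCC1` is a formate ester: O2 links C9 to the formyl carbon C4, which bears one hydrogen and holds O3 as its carbonyl oxygen. On the product side stand formic acid `[O:2]=[CH:4][OH:3]` and vinylcyclobutane `[CH2:9]=[CH:8]C1CCC1`. H8-O3 is the new bond, and H8-C8 and C9-O2 are gone: H8 passes from C8 to O3, and O2 leaves C9. C8-C9 rises to a double bond, with the cyclobutyl group on C8 and C9 as the methylene end. O2-C4 rises to a double bond, and C4-O3 drops to a single bond, which makes O3 the hydroxyl oxygen of the acid. The reacting atoms H8, C8, C9, O2, C4 and O3 make up a ring of six at the transition state.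

One set of geometries, optimised at B3LYP-D3(BJ)/def2-SVP, serves both levels; by reaction energy is meant the difference between the separate, relaxed molecules of the two sides; the comparison is of electronic energies in the gas phase. This step's reaction energy reads 15.8 kcal/mol at B3LYP/def2-SVP and 20.5 kcal/mol at B3LYP-D3(BJ)/def2-SVP; that is a shift of +4.7 kcal/mol. For this class (220 counted steps), the same change of level shifts the reaction energy by +4.8 kcal/mol in the median, by +3.9 kcal/mol to +6.5 kcal/mol in eight of ten; this step is among those counted and lies inside that span. Given a further step of the class, add 4.8 kcal/mol to its reaction energy at B3LYP/def2-SVP to estimate the one at B3LYP-D3(BJ)/def2-SVP, with a margin of 1.7 kcal/mol (how far the span above reaches from its median); that margin is on the change of level alone. Worked on this step, 15.8 kcal/mol plus 4.8 kcal/mol makes 20.6 kcal/mol; the calculation at B3LYP-D3(BJ)/def2-SVP has 20.5 kcal/mol, 0.1 kcal/mol away, inside the margin.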